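Take what the forecaster could see. It had the two sides of the reaction, `Clc1cccc([C:4]2=[CH:2][CH2:9][C:7](=[O:5])[CH2:6]2)c1>>[O+:5]#[C-:7].Clc1cccc([C:4]([CH:2]=[CH2:9])=[CH2:6])c1`. It also had the list of bonds that change, the level and the medium. What it lacked was every number of the calculation: energies, lengths, bond orders.

What can you read off those structures? The ring has five atoms: C4, C2, C9, C7 and C6. C7 is the carbonyl carbon, joined to O5 and to the ring carbons C6 and C9. C4 carries the chlorophenyl ring and stands in a double bond to C2. Two bonds break, C9-C7 and C6-C7, and carbon monoxide leaves with C7 and O5. C9-C2 and C4-C6 each rise to a double bond, C2-C4 drops to a single bond, and C7-O5 rises to a triple bond. The organic product is a diene that carries the aryl ring on C4.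

What would you reason from this? The forecaster reasoned that two strong carbon-carbon single bonds had to loosen while the new pi system was only partly formed. It reasoned that this cost would weigh on the barrier, and it expected a transition state lying late along the path. The forecaster reasoned that the two ends of the ring would differ. C6 sits next to C4, the atom with the aryl ring. The forecaster mistakenly thought that partial radical or carbanion character on C6 would be relayed through C4 into that ring, but C4 is the middle carbon of the allyl unit, so such character spreads to C2 instead. The C9 end was wrongly thought to have no such help, though it is from C9 that such character can reach the aryl ring, through C2 and C4. The forecaster concluded that C6-C7 would stretch beyond C9-C7 at the transition state.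

Now to the calculation. What does the path look like? The path has a single stage, and its saddle point has a single imaginary frequency of 500i cm-1. One convention comes in here: what follows is electronic energy at ωB97X-D/def2-TZVP on geometries from B3LYP-D3(BJ)/def2-SVP in the gas phase wherever nothing else is named, with each barrier counted from the reactant at its lowest located minimum. The reaction carries a reaction energy in electronic energy between the separate, relaxed molecules of the two sides at ωB97X-D/def2-TZVP//B3LYP-D3(BJ)/def2-SVP in the gas phase that comes to 29.6 kcal/mol. And the climb to the saddle point? The calculation gives a barrier of 58.6 kcal/mol in electronic energy above the reactant at its lowest located minimum at ωB97X-D/def2-TZVP//B3LYP-D3(BJ)/def2-SVP in the gas phase. The blind forecast of 46.0 kcal/mol for the barrier in electronic energy above the reactant at its lowest located minimum at ωB97X-D/def2-TZVP//B3LYP-D3(BJ)/def2-SVP in the gas phase lies 12.6 kcal/mol under the calculated value.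

Next, the geometry. The starting ring has C9-C7 at 1.53 Å at the reactant end of the path and C6-C7 at 1.53 Å. Now look at the saddle point. The optimised structure has C9-C7 at 2.17 Å at the transition state. The forecast of 2.10 Å for C9-C7 is 0.07 Å shorter than the calculated value and counts as a hit. On the other side of the carbonyl carbon you find C6-C7 at 2.08 Å. The forecast of 2.45 Å for C6-C7 is 0.37 Å longer than the calculated value. How do the two stand beside each other? C6-C7 at the transition state, 2.08 Å, is shorter than C9-C7, 2.17 Å. The blind forecast that C6-C7 would stretch beyond C9-C7 does not hold. And what does the imaginary mode do with them? Of the stretching of the two breaking bonds in the imaginary mode, C9-C7 makes up 44%. Seen from the other bond, of the stretching of the two breaking bonds in the imaginary mode, C6-C7 makes up 56%.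

Lengths tell you where the atoms stand, and bonding is a separate question. For that you need a definition: the charges are IAO charges and the bond orders are of Wiberg's kind, in the IAO basis, at B3LYP-D3(BJ)/def2-SVP. The saddle point keeps C9-C7 with a bond order of 0.38 at the transition state and C6-C7 with a bond order of 0.44. The bond order of C9-C7 at the transition state, 0.38, is smaller than that of C6-C7, 0.44. What of the bonds along the diene chain? The structure has C9-C2 with a bond order of 1.46 at the transition state and C4-C6 with a bond order of 1.36, with C2-C4 with a bond order of 1.37 between them. The departing carbonyl group shows C7-O5 with a bond order of 2.26. Its carbon starts with a charge of 0.40 e on C7 at the reactant end of the path and arrives with a charge of 0.21 e on C7 at the transition state.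

How far have the breaking bonds come? C9-C7 stands at 61% of its change in bond order, and C6-C7 stands at 55% of its change in bond order. The two breaking bonds have made 58% of their change in bond order on average. Where does that leave the saddle point on the path? The blind forecast that the transition state would be late does not hold: the transition state is central.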